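`[CH:4]#[N+:9][CH2-:2].C1C[CH:5]=[CH:6]O1>>C1C[C@@H:5]2[CH:4]=[N:9][CH2:2][C@@H:6]2O1`

`C[C:4]#[N+:9][CH2-:2].C1C[CH:5]=[CH:6]O1>>C[C:4]1=[N:9][CH2:2][C@@H:6]2OCC[C@H:5]12`

The two reactions drawn here belong to one class: read from left to right, each is a 1,3-dipolar cycloaddition of a nitrile ylide to an alkene.

The alkene is the same in the hydrogen member and the methyl member: a five-membered ring of four carbons and one oxygen, with one double bond, C5-C6, and with C6 carrying the ring oxygen. The other partner in each is a chain of three atoms: C4 triply bonded to a positively charged N9, and N9 singly bonded to C2, a methylene carbon with the negative charge. Each reaction forms the same two new bonds, C4-C5 and C2-C6, and no bond is drawn as breaking. C5-C6 drops to a single bond. The one change is the group on C4, an atom that gains a bond: the hydrogen member has a hydrogen there, the methyl member a methyl group. Each product is two five-membered rings fused along C5-C6: the oxygen ring and a new ring of C4, N9, C2, C6 and C5, with a double bond between C4 and N9.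

The barriers are given in electronic energy, in the gas phase; both members' barriers are counted from the separated molecules; both levels use one set of geometries, optimised at B3LYP-D3(BJ)/def2-SVP; no lower barrier is named where the two lie within 1.0 kcal/mol.

At B3LYP-D3(BJ)/def2-SVP one finds a barrier of 7.5 kcal/mol for the hydrogen member and of 6.1 kcal/mol for the methyl member: the methyl member has the lower barrier, by 1.4 kcal/mol.

The hydrogen member comes to a barrier of 9.4 kcal/mol at B3LYP-D3(BJ)/def2-TZVP, the methyl member to one of 8.3 kcal/mol; between the two lies a gap of 1.1 kcal/mol, the methyl member being the lower.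

Set against B3LYP-D3(BJ)/def2-SVP, B3LYP-D3(BJ)/def2-TZVP moves the hydrogen member's barrier by +1.9 kcal/mol and the methyl member's by +2.2 kcal/mol; the gap between the two, counted as the methyl member's barrier less the hydrogen member's, changes from -1.4 kcal/mol to -1.1 kcal/mol, by 0.3 kcal/mol.

With 128 pairs of 130 reactions of this class counted, a single barrier moves by a median of 2.0 kcal/mol, the gap of a pair by a median of 0.2 kcal/mol, signs left aside; eight of ten gaps stay within 0.5 kcal/mol; of the 94 pairs with a called gap at B3LYP-D3(BJ)/def2-SVP the order is the same at B3LYP-D3(BJ)/def2-TZVP for 92, the other way round for none and too close to call for 2; this pair is one of those counted.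

Where a further pair of the class comes in, the estimate of the gap at B3LYP-D3(BJ)/def2-TZVP is the gap at B3LYP-D3(BJ)/def2-SVP, to within 0.5 kcal/mol in eight cases of ten; a barrier by itself moves by 2.0 kcal/mol in the median, at least twice as far as a gap (0.2 kcal/mol); these numbers leave aside how near either level comes to the truth.

With 0.3 kcal/mol, the move of this pair's gap lies within the allowance of 0.5 kcal/mol; the pair's order holds: the methyl member has the lower barrier at B3LYP-D3(BJ)/def2-SVP and at B3LYP-D3(BJ)/def2-TZVP.

How often such an estimate holds was counted on some computed cases of the class; for further cases it may hold less often.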